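What happens when two molecules of bromoketene meet, and how high is the barrier for it?

Begin with the drawing: `O=[C:7]=[CH:1]Br.BrC=[C:4]=[O:5]>>O=[C:7]1[C@H:1](Br)/[C:4](=C\Br)[O:5]1`. Both reactants are the same molecule, `O=C=CBr`. Each is a ketene: one carbon holds two double bonds, one to an oxygen and one to a neighbouring carbon that bears a bromine and a hydrogen. The labels tell the two copies apart. In one copy, the reacting atoms are both carbons: C7 is the ketene's inner carbon, and C1 is its neighbour, with the bromine and the hydrogen attached. In the other copy, the reacting atoms are the inner carbon C4 and its oxygen O5, and the carbon with the bromine stands next to C4 without a label. One copy therefore uses its carbon-carbon double bond, and the other uses its carbon-oxygen double bond.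

Now follow these atoms into the product, `O=[C:7]1[O:5]/[C:4](=C/Br)[C@H:1]1Br`. C1 is joined to C4, and C1-C4 is a new bond. C7 is joined to O5, and C7-O5 is a new bond too. Two bonds form. C1-C7 drops to a single bond, and C4-O5 drops to a single bond. Read around the product's ring: C7, C1, C4, O5, and back to C7. That ring has four members, three carbons and one oxygen. C7 keeps its own oxygen as a carbonyl group and now also carries O5. C1 keeps its bromine and its hydrogen and is a stereocentre as drawn. Outside the ring, C4 keeps its double bond to the carbon with the other bromine. All of these changes belong to one step, with a single saddle point between the complex of the two bromoketenes and the product.

No structure was relaxed in a solvent: each number there rests on single points at the gas-phase geometries and is set against the gas phase; energies are electronic, at B3LYP-D3(BJ)/def2-SVP, the barrier counted from the complex of the two partners; 0.5 kcal/mol or less counts as about the same. For this step the calculation finds a barrier of 20.6 kcal/mol in the gas phase. With the conductor-like model, acetonitrile lowers the barrier by 2.1 kcal/mol; toluene lowers it by 1.2 kcal/mol. With SMD, acetonitrile lowers the barrier by 2.5 kcal/mol; toluene lowers it by 1.4 kcal/mol. For each solvent the two continuum models, the conductor-like one and SMD, give barriers within 0.5 kcal/mol of each other. By charge is meant the IAO charge. The labelled atoms are C1 and C7, the two carbons of one ketene's carbon-carbon double bond, and C4 and O5, the carbon and oxygen of the other ketene's carbon-oxygen double bond; C1-C4 forms, C7-O5 forms, C1-C7 drops to a single bond and C4-O5 drops to a single bond. Signs aside, the labelled atoms bear about as much charge at the transition state as at the reactant end of the path. Of every 100 steps computed alike whose labelled atoms bear about as much charge, signs aside, at the transition state, acetonitrile in the conductor-like model lowers the barrier in 48, leaves it about the same in 35 and raises it in 17: this step is one of the 48 with the lower barrier; in SMD acetonitrile lowers this step's barrier.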